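In `[H]/N=C(C#C)/C=[CH:5]\[C:4](=O)[NH2:7]>>O=[C:4]=[NH:7].[H]/N=C(\C#C)C=[CH2:5]`, the reacting atoms sit at the amide end of the chain: C4 is a carbonyl carbon, N7 is its amide nitrogen, and C5 is the alkene carbon bonded to C4. By its class are meant the steps of two public data sets, computed anew, that share its pattern of bonds formed, broken and changed in order between the same elements.

Reading the reactant `[H]/N=C(C#C)/C=[CH:5]\[C:4]([NH2:7])=O` as a synthetic chemist reads a drawing, C4 carries the carbonyl oxygen, and that oxygen stays on it on both sides of the arrow. N7 carries H7 and a second hydrogen. C5 carries one hydrogen and a double bond to the next alkene carbon. That neighbour leads on to the imine carbon, which bears an ethynyl group and a double bond to a nitrogen with its own hydrogen. The imine and the ethynyl group stand outside the set of reacting atoms, and their bonds are the same on both sides. The three heavy reacting atoms lie in a row: N7 is bonded to C4, C4 is bonded to C5, and N7 and C5 have no bond between them as drawn.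

Four bonds change. H7 leaves N7 and goes to C5: N7-H7 breaks and C5-H7 forms. In the same step C4-C5 breaks, which cuts the amide carbon away from the chain, and C4-N7 rises to a double bond. At the saddle point C4, C5, H7 and N7 form a ring of four atoms. Two molecules come out. One is isocyanic acid, `[NH:7]=[C:4]=O`, in which C4 bears two double bonds, one to oxygen and one to N7, and N7 has a single hydrogen left. The other is `[H]/N=C(\C#C)C=[CH2:5]`, in which C5 is a methylene end with the former H7 as its second hydrogen.

Geometries from B3LYP-D3(BJ)/def2-SVP; on them electronic energies in the gas phase, barriers from the minimum at the reactant end of the path. This step's barrier is 72.6 kcal/mol at B3LYP/def2-SVP and 73.0 kcal/mol at B3LYP-D3(BJ)/def2-SVP: it moves by +0.4 kcal/mol. Its class, 175 steps computed alike, has a median of 0.0 kcal/mol for that change, with eight of ten from -0.5 kcal/mol to +0.6 kcal/mol: this step lies inside that span. A small median move, 0.0 kcal/mol: what counts on a next step of this class computed alike is the allowance, 0.6 kcal/mol around the barrier at B3LYP/def2-SVP with the median added: it held in eight of ten or more of these steps. This step's own sum, 72.6 kcal/mol, misses its barrier at B3LYP-D3(BJ)/def2-SVP by 0.4 kcal/mol: within the allowance; with nothing added the two barriers lie 0.4 kcal/mol apart; this step is one of the 175 steps counted.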